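The groups around the reacting atoms can be read from the reaction as drawn, `CO[B:6](OC)[CH2:2]/[CH:5]=[CH:9]/Cl.FC(F)[CH:7]=[O:4]>>CO[B:6](OC)[O:4][C@H:7](C(F)F)[C@@H:9](Cl)[CH:5]=[CH2:2]`. As drawn, from left to right, this step is an allylboration of an aldehyde. In `CO[B:6](OC)[CH2:2]/[CH:5]=[CH:9]/Cl` the boron atom B6 carries two methoxy groups and the methylene carbon C2. C2 is joined to C5, and C5 is doubly bonded to C9, which carries a chlorine atom and one hydrogen; the double bond is drawn with the E configuration. In `FC(F)[CH:7]=[O:4]` the carbonyl carbon C7 is doubly bonded to the oxygen O4 and carries one hydrogen and a difluoromethyl group. Six atoms take part in the change: B6, C2, C5, C9, C7 and O4. Two bonds form and one breaks. C9-C7 forms between the chlorine-bearing alkene carbon and the carbonyl carbon. B6-O4 forms between boron and the carbonyl oxygen. C2-B6 breaks, and the methylene carbon parts from boron. Three further bonds change their order as drawn: C5-C2 rises to a double bond, C9-C5 drops to a single bond, and O4-C7 drops to a single bond. At the saddle point the reacting atoms form a ring of six atoms, a chair, running from B6 through C2, C5, C9, C7 and O4 back to B6. In `CO[B:6](OC)[O:4][C@H:7](C(F)F)[C@@H:9](Cl)[CH:5]=[CH2:2]` boron bears three oxygen atoms, the two methoxy oxygens and O4. C7 bears O4, and C9 bears the chlorine atom and a terminal alkene made up of C5 and C2; both C7 and C9 are drawn as stereocentres with a defined configuration.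

Electronic energies in the gas phase, barriers from the complex of the two partners; both levels on geometries from B3LYP-D3(BJ)/def2-SVP. The barriers here count from the complex to which the two molecules first bind: at B3LYP-D3(BJ)/def2-SVP it lies 10.8 kcal/mol below them, and from them the barrier would read -2.1 kcal/mol, a negative number. One caution: in a basis of this size each partner borrows the other's basis functions once the two are close, which lowers the complex and the transition state by a few kcal/mol against the separated molecules (basis-set superposition). The barrier of this step: 8.7 kcal/mol at B3LYP-D3(BJ)/def2-SVP; 11.9 kcal/mol at B3LYP-D3(BJ)/def2-TZVP; the move, +3.2 kcal/mol. The class's own record, 112 steps computed alike: a median move of +3.2 kcal/mol, eight of ten from +2.5 kcal/mol to +3.6 kcal/mol: this step lies inside that span. What to allow for on a next step of this class computed alike: 0.7 kcal/mol around the barrier at B3LYP-D3(BJ)/def2-SVP with the class's median added, as in eight of ten or more of these steps. For this step the sum is 11.9 kcal/mol and the barrier at B3LYP-D3(BJ)/def2-TZVP 11.9 kcal/mol: 0.0 kcal/mol apart, within the allowance; taken as it is, the barrier at B3LYP-D3(BJ)/def2-SVP misses that at B3LYP-D3(BJ)/def2-TZVP by 3.2 kcal/mol; this step is one of the 112 steps counted.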